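`CC(=O)[N-:4][N+:7](C)=[CH2:5].c1cc([C:9]#[CH:8])ccn1`

Two bonds have to be made, C5-C9 and N4-C8, and I write the step out: `CC(=O)[N-:4][N+:7](C)=[CH2:5].c1cc([C:9]#[CH:8])ccn1>>CC(=O)[N:4]1[N:7](C)[CH2:5][C:9](c2ccncc2)=[CH:8]1`. Nothing breaks outright. C5-N7 is drawn double on the left and drops to a single bond. C9-C8 is drawn triple on the left and double on the right. N4 carries the formal minus charge and N7 the formal plus. N4 bears the acetyl group, N7 bears a methyl group, and C9 bears the pyridine ring. C8 keeps its hydrogen. Closing both new bonds gives a ring of five atoms: N4, N7, C5, C9, C8.

The step drawn here, read from left to right, is a 1,3-dipolar cycloaddition of an azomethine imine to an alkyne.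

I have the structures, so now the open questions. How high is the barrier for this step? How much energy does the step release? How far do those two numbers differ from one level to the next?

The saddle point and the minima on both sides were optimised at B3LYP-D3(BJ)/def2-SVP in gas phase. Every other level here is a single point on those structures. Unless the sentence names something else, read every energy as electronic energy at B3LYP-D3(BJ)/def2-SVP in the gas phase and every barrier as measured from the separated molecules.

I start with the level of the optimisation. The calculation gives a barrier that comes to 6.6 kcal/mol above the separated molecules, in electronic energy at B3LYP-D3(BJ)/def2-SVP in the gas phase. The whole step carries a -67.2 kcal/mol reaction energy between the separate, relaxed molecules of the two sides, in electronic energy at B3LYP-D3(BJ)/def2-SVP in the gas phase. I hold on to those two as my reference.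

Next I take another level on the same geometries, and it brings a barrier that comes to 14.7 kcal/mol above the separated molecules, in electronic energy at B3LYP/def2-SVP//B3LYP-D3(BJ)/def2-SVP in the gas phase. For the step as a whole I note a -59.1 kcal/mol reaction energy between the separate, relaxed molecules of the two sides, in electronic energy at B3LYP/def2-SVP//B3LYP-D3(BJ)/def2-SVP in the gas phase. In electronic energy in the gas phase, the change from B3LYP-D3(BJ)/def2-SVP to B3LYP/def2-SVP//B3LYP-D3(BJ)/def2-SVP raises the barrier, counted from the separated molecules, by 8.1 kcal/mol.

Now I swap the basis set and stay on those geometries. Here I find a barrier that comes to 14.7 kcal/mol above the separated molecules, in electronic energy at B3LYP/6-31G(d)//B3LYP-D3(BJ)/def2-SVP in the gas phase. The two sides of the step are separated by a -58.9 kcal/mol reaction energy between the separate, relaxed molecules of the two sides, in electronic energy at B3LYP/6-31G(d)//B3LYP-D3(BJ)/def2-SVP in the gas phase. In electronic energy in the gas phase, the change from B3LYP-D3(BJ)/def2-SVP to B3LYP/6-31G(d)//B3LYP-D3(BJ)/def2-SVP raises the barrier, counted from the separated molecules, by 8.1 kcal/mol.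

I move on to another functional with the basis set of the optimisation. What does the saddle point cost there? On those geometries I get a barrier that comes to 5.2 kcal/mol above the separated molecules, in electronic energy at PBE0-D3(BJ)/def2-SVP//B3LYP-D3(BJ)/def2-SVP in the gas phase. Beside it I write a -76.6 kcal/mol reaction energy between the separate, relaxed molecules of the two sides, in electronic energy at PBE0-D3(BJ)/def2-SVP//B3LYP-D3(BJ)/def2-SVP in the gas phase. In electronic energy in the gas phase, the change from B3LYP-D3(BJ)/def2-SVP to PBE0-D3(BJ)/def2-SVP//B3LYP-D3(BJ)/def2-SVP lowers the barrier, counted from the separated molecules, by 1.4 kcal/mol.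

One level remains, with a different functional and a different basis set. I read off a barrier that comes to 11.7 kcal/mol above the separated molecules, in electronic energy at ωB97M-V/def2-TZVP//B3LYP-D3(BJ)/def2-SVP in the gas phase. The step as a whole has a -65.0 kcal/mol reaction energy between the separate, relaxed molecules of the two sides, in electronic energy at ωB97M-V/def2-TZVP//B3LYP-D3(BJ)/def2-SVP in the gas phase. In electronic energy in the gas phase, the change from B3LYP-D3(BJ)/def2-SVP to ωB97M-V/def2-TZVP//B3LYP-D3(BJ)/def2-SVP raises the barrier, counted from the separated molecules, by 5.1 kcal/mol.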